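I read a computed reaction the way I read a scheme on the board: structures first. Start at the reactant end of the path, with the reaction as drawn: `Clc1ccc([C:7]#[N+:8][S-:1])cc1.c1coc([CH:2]=[CH2:4])n1>>Clc1ccc([C:7]2=[N:8][S:1][CH2:4][C@@H:2]2c2ncco2)cc1`

On the left stand two molecules. The first is a chlorophenyl ring carrying a chain of three atoms, C7, N8 and S1. C7 is joined to the ring and triple-bonded to N8, N8 carries the plus charge and S1 carries the minus charge. The second molecule is an oxazole ring with a vinyl group on it: C2 is the vinyl carbon attached to that ring, and C4 is the methylene end.

Now read across to the right. Two bonds form, C7-C2 and S1-C4. C2-C4 drops to a single bond. C7-N8 is drawn triple on the left and double on the right. The molecule on the right holds a new five-membered ring, with nitrogen and sulfur side by side in it. The chlorophenyl group stays on C7 and the oxazole ring stays on C2, and the chlorine and the oxazole atoms take no part in the bond changes as drawn. The drawing also gives C2 one definite configuration.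

The step drawn here, read from left to right, is a 1,3-dipolar cycloaddition of a nitrile sulfide to an alkene.

Three things are open at this stage. Where along the path does the transition state lie? How high is the climb to it? And do C7-C2 and S1-C4 change together or one after the other?

For the energies, what follows is electronic energy at B3LYP-D3(BJ)/def2-SVP in the gas phase wherever nothing else is named, with each barrier counted from the complex of the two partners. For the bonds, by bond order is meant the Wiberg bond order in the IAO basis, by charge the IAO charge.

Look now at the two gaps that have to close, C7 to C2 and S1 to C4, at the top of the climb. There, 48% into the stretch of the path in which the bonds change, the electronic energy at B3LYP-D3(BJ)/def2-SVP in the gas phase stands at 12.3 kcal/mol above the complex of the two partners; C7-C2 is 2.31 Å long (bond order 0.27), S1-C4 is 2.54 Å long (0.35). The transition state comes at 48% of the stretch of the path in which the bonds change. Judged by how far the bond changes have come, the transition state is early.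

Next comes the height of that climb, the number a synthetic chemist turns to straight away. The calculation sets it at a 12.3 kcal/mol barrier in electronic energy above the complex of the two partners at B3LYP-D3(BJ)/def2-SVP in the gas phase. Beside it stands a 14.0 kcal/mol barrier in electronic energy above the complex of the two partners at ωB97M-V/def2-TZVP//B3LYP-D3(BJ)/def2-SVP in the gas phase.

Back to the question on the two new bonds: along the path S1-C4 and C7-C2 change together. Bond by bond, S1-C4 reaches half of its change at 56% of the stretch of the path in which the bonds change, and C7-C2 reaches half of its change at 61% of that stretch.

Past the saddle point, watch the same pair of distances again, with the bond orders beside them and the energy of the path.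

97% into the stretch of the path in which the bonds change, the electronic energy at B3LYP-D3(BJ)/def2-SVP in the gas phase stands at 19.0 kcal/mol below the complex of the two partners; C7-C2 is 1.68 Å long (bond order 0.89), S1-C4 is 2.03 Å long (0.90). The point at 97% of that stretch is not the path's end: its energy stands 11.6 kcal/mol above the minimum at the product end of the path. Over the whole path the calculation gives a -30.6 kcal/mol reaction energy in electronic energy between the minima at the two ends of the path at B3LYP-D3(BJ)/def2-SVP in the gas phase. This step's reaction energy is better taken from ωB97M-V/def2-TZVP, which on the same geometries gives -42.1 kcal/mol.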